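Look at what sits on the reacting atoms of `Fc1ccc(/[N:3]=[CH:7]/[O:4][c:1]2ccccc2)cc1>>Fc1ccc([N:3]([CH:7]=[O:4])[c:1]2ccccc2)cc1`. On the left, N3 carries a fluorophenyl ring and a double bond to C7, and C7 carries one hydrogen. O4 links C7 to C1, a carbon of an unsubstituted phenyl ring. On the right, C1 is bonded to N3, and O4 is the oxygen of a formyl group on N3. Which bonds must change? C1-N3 forms and C1-O4 breaks, while O4-C7 rises to a double bond and C7-N3 drops to a single bond. As drawn, from left to right, this step is a Chapman rearrangement.

What would one expect from the structures alone? The forecaster pictured N3 attacking C1 through a tight ring tethered at C7. It reasoned that the unsubstituted phenyl ring would offer no strong stabilization of negative charge. The forecaster argued that the fluorine should slightly reduce the nucleophilicity of N3. The forecaster concluded that these features should push the barrier up. The forecaster reasoned that an amide with its carbonyl should be more stable than the imidate on the left.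

Before any number, what exactly is being counted? The level is ωB97M-V/def2-TZVP//B3LYP-D3(BJ)/def2-SVP in the gas phase and the energies are given in electronic energy, unless something else is named; a barrier is counted from the reactant at its lowest located minimum. How high is the saddle point? The calculation gives a barrier in electronic energy above the reactant at its lowest located minimum at ωB97M-V/def2-TZVP//B3LYP-D3(BJ)/def2-SVP in the gas phase that comes to 45.2 kcal/mol. On the height of this saddle point, the blind forecast of 39.0 kcal/mol for the barrier in electronic energy above the reactant at its lowest located minimum at ωB97M-V/def2-TZVP//B3LYP-D3(BJ)/def2-SVP in the gas phase was 6.2 kcal/mol too low.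

Is a bare electronic energy the right quantity to quote? With zero-point energy comes a barrier in electronic energy with zero-point energy above the reactant at its lowest located minimum at ωB97M-V/def2-TZVP//B3LYP-D3(BJ)/def2-SVP in the gas phase that comes to 43.4 kcal/mol. The enthalpy of activation is the enthalpy difference between the saddle point and the reactant, which adds thermal energy to the zero-point-corrected electronic energy. In these terms the step shows a barrier in enthalpy above the reactant at its lowest located minimum at ωB97M-V/def2-TZVP//B3LYP-D3(BJ)/def2-SVP in the gas phase that comes to 43.3 kcal/mol. Does free energy change the answer? The calculation reports a barrier in free energy (harmonic, 1 atm) above the reactant at its lowest located minimum at ωB97M-V/def2-TZVP//B3LYP-D3(BJ)/def2-SVP in the gas phase that comes to 43.8 kcal/mol. And the low modes? Handled that way, the step has a barrier in free energy (low modes after Grimme, 1 atm) above the reactant at its lowest located minimum at ωB97M-V/def2-TZVP//B3LYP-D3(BJ)/def2-SVP in the gas phase that comes to 43.6 kcal/mol. What of the standard state? The harmonic treatment yields a barrier in free energy (harmonic, 1 M) above the reactant at its lowest located minimum at ωB97M-V/def2-TZVP//B3LYP-D3(BJ)/def2-SVP in the gas phase that comes to 43.8 kcal/mol, and the low-mode treatment yields a barrier in free energy (low modes after Grimme, 1 M) above the reactant at its lowest located minimum at ωB97M-V/def2-TZVP//B3LYP-D3(BJ)/def2-SVP in the gas phase that comes to 43.6 kcal/mol.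

Does the method matter once the structures are fixed? Keeping the structures of the saddle point and of the minima on both sides as B3LYP-D3(BJ)/def2-SVP gave them, the barrier in electronic energy above the reactant at its lowest located minimum in the gas phase is 44.8 kcal/mol at B3LYP-D3(BJ)/def2-SVP, 45.6 kcal/mol at B3LYP/6-31G(d), 45.0 kcal/mol at PBE0-D3(BJ)/def2-SVP, 45.3 kcal/mol at ωB97X-D/6-311+G(d,p) and 45.2 kcal/mol at ωB97M-V/def2-TZVP. How far does each one move from the level of the geometry? Set against B3LYP-D3(BJ)/def2-SVP, B3LYP/6-31G(d)//B3LYP-D3(BJ)/def2-SVP moves the barrier, counted from the reactant at its lowest located minimum, by 0.8 kcal/mol, which counts as about the same, both in electronic energy in the gas phase. Likewise, set against B3LYP-D3(BJ)/def2-SVP, PBE0-D3(BJ)/def2-SVP//B3LYP-D3(BJ)/def2-SVP moves the barrier, counted from the reactant at its lowest located minimum, by 0.2 kcal/mol, which counts as about the same, both in electronic energy in the gas phase. In the same comparison, set against B3LYP-D3(BJ)/def2-SVP, ωB97X-D/6-311+G(d,p)//B3LYP-D3(BJ)/def2-SVP moves the barrier, counted from the reactant at its lowest located minimum, by 0.5 kcal/mol, which counts as about the same, both in electronic energy in the gas phase.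

Where does the step lead? The geometry's own level gives a reaction energy of -17.6 kcal/mol in electronic energy between the minima at the two ends of the path at B3LYP-D3(BJ)/def2-SVP in the gas phase. The home level gives a reaction energy of -17.6 kcal/mol in electronic energy between the minima at the two ends of the path at ωB97M-V/def2-TZVP//B3LYP-D3(BJ)/def2-SVP in the gas phase. The relaxed molecules show a reaction energy of -18.0 kcal/mol in electronic energy between the separate, relaxed molecules of the two sides at ωB97M-V/def2-TZVP//B3LYP-D3(BJ)/def2-SVP in the gas phase. The blind forecast of -17.0 kcal/mol for the reaction energy in electronic energy between the separate, relaxed molecules of the two sides at ωB97M-V/def2-TZVP//B3LYP-D3(BJ)/def2-SVP in the gas phase was 1.0 kcal/mol too high, which counts as a hit.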